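Which bonds have to be made and broken, between which labelled atoms, in `C/[CH:8]=[CH:9]/[CH:2]=[CH2:5].O=[N+]([O-])[C:4]#[C:6]C(F)(F)F>>C[C@H:8]1[CH:9]=[CH:2][CH2:5][C:6](C(F)(F)F)=[C:4]1[N+](=O)[O-]`?

The step drawn here, read from left to right, is a Diels-Alder reaction with an alkyne as the dienophile.

Two bonds have to be made: C5-C6 and C8-C4. The left-hand side holds two open-chain molecules. The diene is a chain of four carbons, C8, C9, C2 and C5, with the double bonds C9-C8 and C5-C2 at its two ends and the single bond C2-C9 between them. C5 is a methylene end, and C8 carries a methyl group and one hydrogen. The alkyne has the triple bond C6-C4, with a nitro group on C4 and a trifluoromethyl group on C6. Neither alkyne carbon carries a hydrogen. No drawn bond breaks outright; what is lost is bond order. C5-C2 drops to a single bond, and so does C9-C8. C2-C9 rises to a double bond. C6-C4 drops from a triple to a double bond. The product is one molecule, with a ring of six carbons: C8, C9, C2, C5, C6 and C4. In it, C5 is a methylene group. C8 has four different neighbours, the methyl group, a hydrogen, C9 and C4, and is a stereocentre with one configuration drawn.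

One set of geometries, optimised at B3LYP-D3(BJ)/def2-SVP, serves both levels; electronic energies in the gas phase are used throughout; a reaction energy is the difference between the separate, relaxed molecules of the two sides. This step's reaction energy reads -85.1 kcal/mol at B3LYP-D3(BJ)/def2-SVP and -76.5 kcal/mol at B3LYP-D3(BJ)/def2-TZVP: a shift of +8.6 kcal/mol. Among the 393 steps counted for this class, shifts run from +5.3 kcal/mol to +9.3 kcal/mol in eight cases of ten, with a median of +7.1 kcal/mol; among those counted, this step lies inside that span. As to a further step of the class, the class's rule gives that step's reaction energy at B3LYP-D3(BJ)/def2-TZVP as the one at B3LYP-D3(BJ)/def2-SVP plus 7.1 kcal/mol, with a margin of 2.2 kcal/mol (how far that span reaches from its median); the margin is on the shift between the two levels alone, not on how accurate either level is. For this step the rule yields -85.1 kcal/mol plus 7.1 kcal/mol, that is -78.0 kcal/mol, against -76.5 kcal/mol at B3LYP-D3(BJ)/def2-TZVP, a gap of 1.5 kcal/mol, inside the margin; if the 7.1 kcal/mol is left out, the gap comes to 8.6 kcal/mol.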